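Groups first, read off the drawing: `C[N+:9](C)([CH2:2][CH3:7])[CH-:5][c:8]1cccnc1>>[CH2:7]=[CH2:2].C[N:9](C)[CH2:5][c:8]1cccnc1`. The step drawn here, read from left to right, is an alpha',beta elimination of a free ammonium ylide over five centres, the ylide carbon taking the beta hydrogen, giving an alkene and a tertiary amine. On the left stands one molecule, `[CH3:7][CH2:2][N+:9](C)(C)[CH-:5][c:8]1cccnc1`. Its nitrogen N9 carries the positive formal charge and two methyl groups, plus an ethyl group bound through C2, with C7 as the methyl end of that ethyl group. H7 is one of the three hydrogens on C7. Bonded to N9 is C5, the carbon with the negative formal charge; it carries one hydrogen and the pyridine ring, joined through C8, with the ring nitrogen two bonds away from C8. On the right stand two neutral molecules. `[CH2:7]=[CH2:2]` is ethene, made of C2 and C7 and their hydrogens. `C[N:9](C)[CH2:5][c:8]1cccnc1` is the tertiary amine, in which N9 has three carbon neighbours and no formal charge, and C5 has two hydrogens, one of them the former H7. One bond is new on the product side: H7-C5. Two are gone: H7-C7 and C2-N9. The chain that links the hydrogen's old carbon to its new one runs C7, C2, N9, C5. C7-C2, drawn single on the left, rises to a double bond. C7 ends with two hydrogens. Energies, geometries and harmonic frequencies alike come from B3LYP-D3(BJ)/def2-SVP, gas phase; the class is one in which one molecule becomes two; each reaction energy is the difference between the separate, relaxed molecules of the two sides: what the product side has, less what the reactant side has. This step has an electronic reaction energy of -25.5 kcal/mol; with zero-point energy it stands at -28.9 kcal/mol: a correction of -3.4 kcal/mol. Every vibration keeps some energy even at absolute zero, its zero-point energy; one molecule ends as two, so some vibrations have turned into free motion, and the product side holds less zero-point energy. Across all classes, over 8,144 computed steps in which one molecule becomes two (none larger than 24 non-hydrogen atoms), the corrections centre on a median of -3.8 kcal/mol, with four in five between -5.0 kcal/mol and -2.4 kcal/mol; where no class is known, take 3.8 kcal/mol off the electronic reaction energy and keep a margin of 1.4 kcal/mol. In this one class 34 steps are counted: median correction -3.4 kcal/mol, four fifths of them between -3.7 kcal/mol and -3.0 kcal/mol; this step's own correction lies inside that range. The reaction energy with zero-point energy of a further step of this class is estimated by its electronic reaction energy less 3.4 kcal/mol, the margin being 0.4 kcal/mol (how far that range reaches from its median); the margins told here describe the correction's spread, not the reaction energy's accuracy. For this step the coarser estimate is -29.3 kcal/mol, the computed value -28.9 kcal/mol: 0.4 kcal/mol away, inside the coarser rule's margin of 1.4 kcal/mol. With the class's median, -25.5 kcal/mol less 3.4 kcal/mol, the estimate for this step, -28.9 kcal/mol, meets the computed value to the tenth; on this step the class's rule is the closer of the two.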